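`c1(C)ccc(C)n1-c1ccc(C(OC)=O)c(OC[CH:4]=[CH2:9])[c:5]1`

The bonds to examine are C9-C5 and C9-C4, in `c1(C)ccc(C)n1-c1ccc(C(OC)=O)c(OC[CH:4]=[CH2:9])[c:5]1>>c1c(n(-c2[c:5]3c(c(C(=O)OC)cc2)OC[CH:4][CH2:9]3)c(C)c1)C`. C9-C5 forms. C9-C4 becomes a single bond. Nothing is drawn as breaking. In kind, the step is an attack of an aryl radical on an allyl group that closes a six-membered ring.

What has to be known about the surroundings of these atoms? C5 is drawn with an open valence in the reactant, and in the product that open valence sits on C4. C5 stands between two ring carbons: one bears the ether oxygen of the allyl group, the other bears a dimethylpyrrole ring through its nitrogen. The ester group sits on the ring carbon next to the oxygen-bearing one. C9 is the terminal methylene of the allyl group, and C4 is joined through a methylene to that oxygen.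

Two things remain open. How far apart do C9 and C5 stand at the saddle point, and what length does C9-C4 have there? The optimised structure shows C9-C5 measuring 2.35 Å at the saddle point, and C9-C4 measuring 1.34 Å at the saddle point. Against what can those lengths be read? The calculation finds C9-C4 at 1.32 Å in the path's first minimum and C9-C4 measuring 1.48 Å at the path's end. For the other bond the yardstick is C9-C5 measuring 1.51 Å at the product end of the path.

How high is the climb to that structure? Energies need a convention: numbers mean gas-phase electronic energy, measured from the starting minimum. The source of geometries and energies is a neural network potential, OrbMol v2. The step faces a barrier that comes to 5.6 kcal/mol. And where does the step finish? For the whole step the computation yields a -41.3 kcal/mol reaction energy from one end of the path to the other. The barrier comes from one starting conformer. The potential imitates ωB97M-V/def2-TZVPD.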